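How high is the barrier for the step `Fc1cc(F)cc([C:6](=[O:1])[SiH3:2])c1>>Fc1cc(F)cc([C:6][O:1][SiH3:2])c1`, and what does its transition state look like?

Seeing these structures, the forecaster thought of the affinity of silicon for oxygen and expected it to pull Si2 over to O1. As drawn, from left to right, this step is a 1,2-shift of silicon from carbon to oxygen in an acylsilane. Look at the drawing for a moment. On the left, C6 carries the ring with its two fluorine atoms, the doubly bonded O1, and Si2. On the right, Si2 stands on O1, and C6 keeps only the ring and O1. Si2-O1 forms, Si2-C6 breaks, and C6-O1 drops to a single bond.

The forecaster pictured Si2 partly bonded to both C6 and O1 at the saddle point. It reasoned that the price would be a stable carbonyl given up for a divalent carbon. On that account the step should be strongly uphill, and the transition state should look like the product more than the reactant. The forecaster expected the ring on C6 to conjugate with the empty orbital of that carbon, and this should pull the barrier down. The forecaster assumed that the two meta fluorine atoms would raise the cost slightly. The silyl group should move easily, with its three hydrogen atoms as its only substituents. The forecaster reasoned that so uphill a step should have a late transition state. Si2-C6 should then be well stretched, and Si2-O1 should stand close to its final length. The forecaster concluded with a firm figure for the barrier and for each of the two lengths, and it judged the transition state late.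

Now to the calculation, beginning with the bond that must break. The computed path opens with an Si2-C6 distance of 1.95 Å at the reactant end of the path and reaches an Si2-C6 distance of 2.05 Å at the transition state. The forecast of 2.30 Å for Si2-C6 came out 0.25 Å too long.

The bond that must form is the next question. The optimised transition state has an Si2-O1 distance of 1.83 Å. The forecast of 1.95 Å for Si2-O1 came out 0.12 Å too long, which counts as a hit. The path then closes with an Si2-O1 distance of 1.73 Å at the product end of the path.

What motion carries the atoms across the saddle point? The optimised structure has a single imaginary frequency of 134i cm-1. Si2-C6 makes up 69% of the stretching of the two forming and breaking bonds in the imaginary mode, and Si2-O1 makes up 31% of the stretching of the two forming and breaking bonds in the imaginary mode.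

Lengths are one yardstick, and bond orders are another. A word on the terms: by bond order is meant the Wiberg bond order in the IAO basis, by charge the IAO charge, at B3LYP-D3(BJ)/def2-SVP. The transition state carries a bond order of 0.45 for Si2-O1 at the transition state, a bond order of 0.48 for Si2-C6 and a bond order of 1.54 for C6-O1. How far along the path does that put the two bonds? Si2-O1 has made 63% of its change in bond order, and Si2-C6 has made 50% of its change in bond order. On average the two forming and breaking bonds stand at 56% of their change in bond order. The blind forecast that the transition state would be late does not hold: the transition state is central.

Which way does charge move among the three reacting atoms? For Si2 the calculation has a charge of 0.54 e on Si2 at the reactant end of the path and a charge of 0.81 e on Si2 at the transition state. For C6 it has a charge of 0.13 e on C6 at the reactant end of the path and a charge of 0.03 e on C6 at the transition state. For O1 it has a charge of -0.37 e on O1 at the reactant end of the path and a charge of -0.47 e on O1 at the transition state.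

That leaves the energy, and the terms come in here. Energies are given in electronic energy with zero-point energy at ωB97M-V/def2-TZVP//B3LYP-D3(BJ)/def2-SVP in the gas phase, unless something else is named, and a barrier is counted from the reactant at its lowest located minimum. The drawn step as a whole comes to a reaction energy of 26.0 kcal/mol in electronic energy with zero-point energy between the separate, relaxed molecules of the two sides at ωB97M-V/def2-TZVP//B3LYP-D3(BJ)/def2-SVP in the gas phase.

What does a surrounding medium do to the climb? Going from the gas phase to the SMD (solvation model based on density) continuum model of toluene at B3LYP-D3(BJ)/def2-SVP, in electronic energy, moves the barrier, counted from the reactant at its lowest located minimum, by 0.5 kcal/mol, which counts as about the same. Going from the gas phase to the SMD (solvation model based on density) continuum model of acetonitrile at B3LYP-D3(BJ)/def2-SVP, in electronic energy, moves the barrier, counted from the reactant at its lowest located minimum, by 0.7 kcal/mol, which counts as about the same.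

How high is the barrier itself? With the saddle point and the minima on both sides kept as optimised at B3LYP-D3(BJ)/def2-SVP, the barrier in electronic energy with zero-point energy above the reactant at its lowest located minimum in the gas phase comes to 35.4 kcal/mol at B3LYP-D3(BJ)/def2-SVP, 31.8 kcal/mol at B3LYP-D3(BJ)/def2-TZVP, 31.2 kcal/mol at PBE0-D3(BJ)/def2-TZVP, 35.5 kcal/mol at ωB97X-D/def2-SVP and 28.8 kcal/mol at ωB97M-V/def2-TZVP. The blind forecast of 28.0 kcal/mol for the barrier in electronic energy with zero-point energy above the reactant at its lowest located minimum at ωB97M-V/def2-TZVP//B3LYP-D3(BJ)/def2-SVP in the gas phase came out 0.8 kcal/mol too low, which counts as a hit.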